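On seeing these structures, the forecaster thought of a four-centre exchange of bonds. Let us look at what you have in front of you. Partner A is `[H]/N=[C:1](/C)[CH:5]=C`, which bears C1 and C5, and partner B is `C[CH:7]=[O:9]`, which bears C7 and O9. What must change? C1-C5 breaks, C1-O9 forms, C5-C7 forms, and C7-O9 drops to a single bond. The imine nitrogen stays on C1, the vinyl group keeps its double bond, and a methyl group sits on each of C1 and C7. At the transition state, C1, C5, C7 and O9 make up a ring of four atoms.

What would you make of that ring, with only the drawings to go on? The forecaster reasoned that the four reacting orbitals could not all overlap favourably at once. It thought the barrier would have to pay for that poor overlap. The substituents should soften the cost a little. The nitrogen lone pair was thought to help C1 as positive character developed there. The forecaster mistakenly thought that the vinyl group should spread the negative character expected at C5, but C5 is itself a vinyl carbon, and that charge would sit in a σ orbital out of conjugation with the double bond. The forecaster judged the barrier from these influences and wrote down a figure.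

What about the shape of the transition state? The forecaster expected C1-C5 to be stretched past its normal length. It expected C1-O9 to be still long. The forecaster argued that bond breaking and bond making would be coupled in a single event, so that the transition state would be central.

Now you can open the calculation. Is this a genuine saddle point? The transition state carries a single imaginary frequency of 961i cm-1.

Start with the bond on its way out. The path opens with C1-C5 at 1.49 Å at the reactant end of the path, and the saddle point has C1-C5 at 1.92 Å at the transition state. The forecast of 2.10 Å for C1-C5 was 0.18 Å too long.

Next, take the new bond to oxygen. The path closes with C1-O9 at 1.37 Å at the product end of the path, and the saddle point has C1-O9 at 1.95 Å at the transition state. The forecast of 1.90 Å for C1-O9 was 0.05 Å too short, which counts as a hit.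

That leaves C5-C7, the other new bond. The saddle point holds C5-C7 at 1.78 Å, and the product end has C5-C7 at 1.51 Å at the product end of the path.

How far has each bond come? By bond order is meant the Wiberg bond order in the IAO basis, by charge the IAO charge. C1-C5 has made 58% of its change in bond order at the transition state, and C5-C7 has made 60% of its change in bond order. C1-O9 has made 29% of its change in bond order. In the plain values, the bond order of C1-O9 at the transition state, 0.30, is smaller than that of C5-C7, 0.60. The three forming and breaking bonds have made 49% of their change in bond order on average at the transition state, and along the path the bonds change in one stage. The blind forecast that the transition state would be central holds: the saddle point is central.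

Now for the energies, which you have been waiting for. Unless something else is named, an energy here is an electronic energy at B3LYP-D3(BJ)/def2-SVP in the gas phase, and a barrier is counted from the complex of the two partners. What does each partner pay to reach its shape at the saddle point? The electronic distortion energy of partner B at B3LYP-D3(BJ)/def2-SVP in the gas phase, 24.1 kcal/mol, is smaller than that of partner A, 52.9 kcal/mol. Once distorted, the two partners meet with an electronic interaction energy of -0.7 kcal/mol between the two distorted partners at the transition state at B3LYP-D3(BJ)/def2-SVP in the gas phase. Across the whole step, the calculation returns a reaction energy of -10.1 kcal/mol in electronic energy between the minima at the two ends of the path at B3LYP-D3(BJ)/def2-SVP in the gas phase.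

And the saddle point itself? Its height comes out as a barrier of 80.9 kcal/mol in electronic energy above the complex of the two partners at B3LYP-D3(BJ)/def2-SVP in the gas phase. The blind forecast of 45.0 kcal/mol for the barrier in electronic energy above the complex of the two partners at B3LYP-D3(BJ)/def2-SVP in the gas phase was 35.9 kcal/mol too low.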